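`CCC(=O)[C:3]1=[CH:6][C@@H:5](c2ccccc2)[N:7]=[N:2][CH2:1]1`

As drawn, a phenyl group and one hydrogen sit on C5, two hydrogens on C1, one hydrogen on C6, and a propanoyl group on C3, the ring carbon bonded to C1, in the reaction `CCC(=O)[C:3]1=[CH:6][C@@H:5](c2ccccc2)[N:7]=[N:2][CH2:1]1>>CCC(=O)[C:3](/[CH:6]=[CH:5]/c1ccccc1)=[CH2:1].[N:7]#[N:2]`. As drawn, from left to right, this step is a retro-Diels-Alder loss of dinitrogen from a 3,6-dihydropyridazine to a diene. The reactant is a six-membered ring of four carbons and two nitrogens. Within it, N2 and N7 share a double bond, C1 links N2 to C3, C3 and C6 share a double bond, and C5 links C6 to N7. C5 is a stereocentre, with its configuration specified in the drawing. The product side holds two molecules. One is dinitrogen, made up of N2 and N7, and in it N2-N7 rises to a triple bond. The other is an open-chain ketone that carries the diene: the methylene end C1 is doubly bonded to C3, C3 is singly bonded to C6, and C6 is doubly bonded to C5, which bears the phenyl group and one hydrogen. The drawing places the phenyl group and C3 trans across this last double bond. C5-N7 breaks and C1-N2 breaks, and the drawing shows no bond forming between atoms that were unbonded in the reactant. C3-C1 rises to a double bond, C5-C6 rises to a double bond, and C6-C3 drops to a single bond. The geometries come from B3LYP-D3(BJ)/def2-SVP and stay the same at both levels; each reaction energy is taken between the separate, relaxed molecules of the two sides; the comparison is of electronic energies in the gas phase. The reaction energy of this step is -33.5 kcal/mol at B3LYP-D3(BJ)/def2-SVP, -38.6 kcal/mol at B3LYP-D3(BJ)/def2-TZVP; that is a shift of -5.1 kcal/mol. Over 345 counted steps of this class, shifts run from -6.6 kcal/mol to -5.5 kcal/mol in eight cases of ten, with a median of -6.1 kcal/mol; among those counted, this step lies over that span. Given a further step of the class, take 6.1 kcal/mol off the value at B3LYP-D3(BJ)/def2-SVP, and the result estimates that step's reaction energy at B3LYP-D3(BJ)/def2-TZVP, with a margin of 0.6 kcal/mol, that span's farthest reach from its median; that margin is on the change of level alone. This step by the rule: -33.5 kcal/mol less 6.1 kcal/mol comes to -39.6 kcal/mol, against -38.6 kcal/mol at B3LYP-D3(BJ)/def2-TZVP; the two values lie 1.0 kcal/mol apart, outside the margin.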